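Bonds to make in `C/[N+:2]([CH2-:1])=[CH:4]\C#N.CS[C:5]#[CH:6]>>CS[C:5]1=[CH:6][C@H:4](C#N)[N:2](C)[CH2:1]1`: C4-C6 and C1-C5. Nothing breaks outright. The triple bond C6-C5 drops to a double bond in the product, and the double bond N2-C4 drops to a single bond.

Left partner, atom by atom. C1 is a methylene end with a formal minus charge. It hangs on N2, which has the formal plus charge, a methyl group and a double bond to C4. C4 carries one hydrogen and the cyano group. So C1, N2 and C4 make a three-atom chain, an azomethine ylide, with C1 and C4 as its two ends.

Right partner: a terminal alkyne. C5 carries the methylthio group, attached through sulfur, and C6 carries one hydrogen. The alkyne offers two carbons, and the ylide offers two ends, so a ring can close across them. The pairing as drawn: C1 goes to C5, the sulfur-bearing carbon, and C4 goes to C6, the terminal carbon. This is a cycloaddition, and C4-C6 and C1-C5 form in the same step.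

Now count the ring in the product, walking round it: C1, N2, C4, C6, C5, then back to C1. That makes five atoms, one nitrogen and four carbons. The double bond that remains lies between C5 and C6, with the methylthio group still on C5. N2 is now a neutral ring amine that keeps its methyl group, and the product shows no formal charges. C1 is a ring methylene between N2 and C5. C4 is a stereocentre, holding hydrogen, the cyano group, N2 and C6, and the product is drawn as one enantiomer.

Next question: how high is the barrier of this step?

No structure was relaxed in a solvent: each number there rests on single points at the gas-phase geometries and is set against the gas phase; energies are electronic, at B3LYP-D3(BJ)/def2-SVP, the barrier counted from the complex of the two partners; 0.5 kcal/mol or less counts as about the same. The calculation finds a barrier of 4.1 kcal/mol in the gas phase. Acetonitrile raises the barrier by 1.1 kcal/mol in the conductor-like model and raises it by 0.9 kcal/mol in SMD. Toluene raises the barrier by 0.5 kcal/mol in the conductor-like model and raises it by 0.3 kcal/mol in SMD: both count as about the same as in the gas phase. Acetonitrile leaves the barrier 0.6 kcal/mol above where toluene leaves it, both in the conductor-like model. By charge is meant the IAO charge. The labelled atoms are C1, N2 and C4 of the ylide and C5 and C6 of the alkyne, and the bonds changing at them are the new C4-C6 and C1-C5, plus C6-C5, N2-C4 and C1-N2, the last drawn single on both sides but partly double in the ylide. At the transition state the labelled atoms bear 0.12 e less charge, signs aside, than at the reactant end of the path. Of every 100 steps computed alike whose labelled atoms bear over 0.10 e less charge, signs aside, at the transition state, acetonitrile in the conductor-like model lowers the barrier in 31, leaves it about the same in 36 and raises it in 33: this step is one of the 33 with the higher barrier; in SMD acetonitrile raises this step's barrier.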